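`[CH2:2]1[CH2:5][CH:4]([CH2:8][CH2:3][NH:1]1)[O:7][CH:9](c1ccc(F)cc1)c1ccc(F)cc1`

Every bond stays in place on both sides of this step, and the start and end are drawn alike. You asked how this ring moves, and we can walk through it together. Here is the molecule, a piperidine with a bis(fluorophenyl)methoxy group on C4: `[CH2:2]1[CH2:5][CH:4]([CH2:8][CH2:3][NH:1]1)[O:7][CH:9](c1ccc(F)cc1)c1ccc(F)cc1`. No bond forms or breaks: this is a piperidine ring passing out of its chair. Read the ring around from the nitrogen: N1, C2, C5, C4, C8, C3, and back to N1. N1 holds H1, and C2 and C3 flank it. Across the ring, C4 holds O7, with C5 and C8 on either side. O7 leads on to C9, which carries a pair of fluorophenyl rings. All of the ring atoms belong to the moving part, and the whole group beyond O7 hangs from it. The neural network potential OrbMol v2 yielded the energies and geometries.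

The drawing leaves several things open. Which way do H1 and O7 point at the start? What shape does the ring reach at the end of the step? Does the geometry at N1 change along the way? Does the group on O7 sit still while the ring folds? How much energy does the climb take?

Begin at the start of the path. H1 on N1 is axial and O7 on C4 is axial in the starting chair. Whether this chair is the lower of the two was not computed. Now follow the ring along the path. The two minima are a chair and a twist-boat. The ring's puckering amplitude moves from 0.55 Å through 0.54 Å at the top of the barrier to 0.77 Å. At the top of the barrier the sum of the three bond angles at N1 comes to 330°; it is about 330° in the chair and about 335° in the twist-boat. Now look beyond the ring. The group joined through O7-C4 turns as well.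

The energies come from the same calculation. The potential was built to copy ωB97M-V with def2-TZVPD. Take the climb out of the chair first. Gas-phase electronic energy is meant, counted from the starting form, save where noted. The ring passes over a barrier of 11.3 kcal/mol in electronic energy. The path was traced from one initial conformer. The same step also carries a free energy barrier of 11.3 kcal/mol at 298 K (low modes treated after Grimme). The second minimum sits 5.1 kcal/mol above the first in electronic energy, and the free energy of the step at 298 K comes to 4.8 kcal/mol. From the twist-boat, the ring faces 6.2 kcal/mol in electronic energy for the reverse step. Other ways out of this chair, and the other chair, were not computed.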